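At the reactant end of the path the two partners stand as drawn, and the step to follow is `FC[C:6](CF)=[O+:7][O-:1].CC(C)(C)[OH:5]>>CC(C)(C)[O:5][C:6](CF)(CF)[O:7][OH:1]`. The step drawn here, read from left to right, is an addition of the O-H bond of a single water or alcohol molecule across a carbonyl oxide, computed in the gas phase.

On the left stands the carbonyl oxide `FC[C:6](CF)=[O+:7][O-:1]`. Its central oxygen O7 carries a formal positive charge and is doubly bonded to C6, the terminal oxygen O1 carries a formal negative charge, and C6 bears two fluoromethyl groups. The other molecule is the alcohol `CC(C)(C)[OH:5]`, in which O5 bears a tert-butyl group and H5. On the right stands `CC(C)(C)[O:5][C:6](CF)(CF)[O:7][OH:1]`. There C6 has four single bonds, to O5, to O7 and to the two fluoromethyl groups, the oxygen chain from O7 through O1 ends in H5, and both formal charges are gone.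

The drawing thus fixes the changes: C6-O5 forms, O1-H5 forms, O5-H5 breaks, and C6-O7 drops to a single bond. H5 passes from O5 to O1, and O5 ends up on C6. The drawing leaves open where the transition state lies, how high it stands and how the two bonds at H5 run relative to each other.

Unless something else is named, barriers are counted from the complex of the two partners and given in electronic energy, in the gas phase, at B3LYP-D3(BJ)/def2-SVP. By bond order is meant the Wiberg bond order in the IAO basis.

The atoms to look at are C6, O5, O1 and H5: at 2% of the stretch of the path in which the bonds change, the electronic energy at B3LYP-D3(BJ)/def2-SVP in the gas phase is 3.5 kcal/mol above the complex of the two partners, with C6-O5 at 2.30 Å (bond order 0.12), O1-H5 at 1.78 Å (0.12), O5-H5 at 0.99 Å (0.76).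

Where along this stretch does the transition state lie? The transition state comes at 41% of the stretch of the path in which the bonds change. How high does it stand? The transition state carries a 7.0 kcal/mol barrier at B3LYP-D3(BJ)/def2-SVP in the gas phase, in electronic energy, above the complex of the two partners. Beside it stands an 8.6 kcal/mol barrier at ωB97M-V/def2-TZVP//B3LYP-D3(BJ)/def2-SVP in the gas phase, in electronic energy, above the complex of the two partners.

How far have the forming and breaking bonds come at that point? Early or late is judged here by the bond orders: on average the three forming and breaking bonds have come 30% of their way at the transition state (early under 40%, late over 60%), which makes it early; the place on the way, in per cent of the stretch, is a second measure. Which of the two bonds at H5, O1-H5 or O5-H5, has come further there? O1-H5 and O5-H5 are about equally far along at the transition state. Do these two bonds change one after the other along the path, or as a pair? Along the path O1-H5 and O5-H5 change together. For the new bond at C6, C6-O5 is half changed at 47% of the stretch of the path in which the bonds change. The path has a single stage.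

The bonds at H5 and C6 are the ones to look at once more: at 49% of the stretch of the path in which the bonds change, the electronic energy at B3LYP-D3(BJ)/def2-SVP in the gas phase is 4.2 kcal/mol above the complex of the two partners, with C6-O5 at 1.88 Å (bond order 0.54), O1-H5 at 1.18 Å (0.52), O5-H5 at 1.29 Å (0.37). The point at 49% of that stretch is not the path's end: its energy stands 32.7 kcal/mol above the minimum at the product end of the path. The step has a -28.5 kcal/mol reaction energy at B3LYP-D3(BJ)/def2-SVP in the gas phase, in electronic energy, between the minima at the two ends of the path.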